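In `Br/[CH:2]=[CH:6]/[CH:1]=[CH2:3]` the bromine sits on C2, at one end of the four-carbon chain, and the other end, C3, is a bare methylene carbon. In `Fc1cccc(C[CH:4]=[O:7])c1` the reacting part is an aldehyde: C4 is the carbonyl carbon and O7 its oxygen. C4 also carries a methylene group that leads to a benzene ring with a fluorine in the meta position. So the bromine stands on one reacting carbon, and the arm with the benzene ring stands on another.

The change as drawn is `Br/[CH:2]=[CH:6]/[CH:1]=[CH2:3].Fc1cccc(C[CH:4]=[O:7])c1>>Fc1cccc(C[C@H:4]2[C@H:2](Br)[CH:6]=[CH:1][CH2:3][O:7]2)c1`. The step drawn here, read from left to right, is a hetero-Diels-Alder reaction of a diene with a heterodienophile.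

Reading the drawing from left to right, C2 bonds to C4 and C3 bonds to O7. Two bonds form, and a ring of six atoms closes in the product: O7, C3, C1, C6, C2 and C4. C6-C1 rises to a double bond, while C2-C6, C1-C3 and C4-O7 drop to single bonds. The bromine stays on C2, now a ring carbon beside C4. In the calculation, the transition state is exo and its reacting atoms form a ring of six atoms.

A chemist planning this step has two plain questions. How high is the barrier, and how much does that number depend on the level used for the energy? And how much energy separates the two sides of the reaction?

The saddle point and the minima on both sides were optimised once, at B3LYP-D3(BJ)/def2-SVP. Every other level here is a single point on those same structures. The level is B3LYP-D3(BJ)/def2-SVP in the gas phase, the energies are given in electronic energy and a barrier is counted from the separated molecules, unless something else is named.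

Take the shifts in the barrier first. Two of the other levels share one functional and differ in basis set.

In electronic energy in the gas phase, the change from B3LYP-D3(BJ)/def2-SVP to B3LYP/6-31G(d)//B3LYP-D3(BJ)/def2-SVP raises the barrier, counted from the separated molecules, by 11.4 kcal/mol (this shift includes the effect of dropping the dispersion correction). In electronic energy in the gas phase, the change from B3LYP-D3(BJ)/def2-SVP to B3LYP/def2-SVP//B3LYP-D3(BJ)/def2-SVP raises the barrier, counted from the separated molecules, by 12.0 kcal/mol.

The next level keeps the basis set of the geometry's own level and has another functional. In electronic energy in the gas phase, the change from B3LYP-D3(BJ)/def2-SVP to PBE0-D3(BJ)/def2-SVP//B3LYP-D3(BJ)/def2-SVP lowers the barrier, counted from the separated molecules, by 1.4 kcal/mol.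

The last two levels share one basis set, different from all the others, and differ in functional. In electronic energy in the gas phase, the change from B3LYP-D3(BJ)/def2-SVP to M06-2X/def2-TZVP//B3LYP-D3(BJ)/def2-SVP raises the barrier, counted from the separated molecules, by 6.9 kcal/mol. In electronic energy in the gas phase, the change from B3LYP-D3(BJ)/def2-SVP to ωB97M-V/def2-TZVP//B3LYP-D3(BJ)/def2-SVP raises the barrier, counted from the separated molecules, by 6.7 kcal/mol.

Now the barriers themselves, in the same order, with the geometry's own level at the head. The step starts out with a barrier of 16.9 kcal/mol at B3LYP-D3(BJ)/def2-SVP in the gas phase, in electronic energy, above the separated molecules. The same saddle point then carries a barrier of 28.3 kcal/mol at B3LYP/6-31G(d)//B3LYP-D3(BJ)/def2-SVP in the gas phase, in electronic energy, above the separated molecules. Next comes a barrier of 28.9 kcal/mol at B3LYP/def2-SVP//B3LYP-D3(BJ)/def2-SVP in the gas phase, in electronic energy, above the separated molecules. After that, the step has a barrier of 15.5 kcal/mol at PBE0-D3(BJ)/def2-SVP//B3LYP-D3(BJ)/def2-SVP in the gas phase, in electronic energy, above the separated molecules. The closing pair opens with a barrier of 23.8 kcal/mol at M06-2X/def2-TZVP//B3LYP-D3(BJ)/def2-SVP in the gas phase, in electronic energy, above the separated molecules. Last, the calculation arrives at a barrier of 23.6 kcal/mol at ωB97M-V/def2-TZVP//B3LYP-D3(BJ)/def2-SVP in the gas phase, in electronic energy, above the separated molecules.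

That leaves the second question, the two ends of the path: the ring product set against the two starting molecules, with the levels in the same order once again. The geometry's own level has a reaction energy of -31.1 kcal/mol at B3LYP-D3(BJ)/def2-SVP in the gas phase, in electronic energy, between the separate, relaxed molecules of the two sides. The pair with the shared functional opens with a reaction energy of -21.7 kcal/mol at B3LYP/6-31G(d)//B3LYP-D3(BJ)/def2-SVP in the gas phase, in electronic energy, between the separate, relaxed molecules of the two sides. Its second member has a reaction energy of -21.5 kcal/mol at B3LYP/def2-SVP//B3LYP-D3(BJ)/def2-SVP in the gas phase, in electronic energy, between the separate, relaxed molecules of the two sides. Then comes a reaction energy of -38.8 kcal/mol at PBE0-D3(BJ)/def2-SVP//B3LYP-D3(BJ)/def2-SVP in the gas phase, in electronic energy, between the separate, relaxed molecules of the two sides. The closing pair begins with a reaction energy of -31.1 kcal/mol at M06-2X/def2-TZVP//B3LYP-D3(BJ)/def2-SVP in the gas phase, in electronic energy, between the separate, relaxed molecules of the two sides. The list ends on a reaction energy of -31.3 kcal/mol at ωB97M-V/def2-TZVP//B3LYP-D3(BJ)/def2-SVP in the gas phase, in electronic energy, between the separate, relaxed molecules of the two sides.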